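`COC(=O)C[CH2:3][C:8](=[O:7])[N-:5][N+:2](C)(C)C`

What happens to the barrier and to the transition state when the (methoxycarbonyl)methyl group on C3 is exchanged for a 2-fluorophenyl group?

Start with the single change, the group on C3. One reactant is `COC(=O)C[CH2:3][C:8](=[O:7])[N-:5][N+:2](C)(C)C` and the other is `C[N+:2](C)(C)[N-:5][C:8](=[O:7])[CH2:3]c1ccccc1F`. In both, a methylene carbon, C3, is bonded to the carbonyl carbon C8. C8 carries O7 and the negatively charged N5, and N5 is bonded to the positively charged N2 with its three methyl groups. Now read the reaction, drawn here for the (methoxycarbonyl)methyl member: `COC(=O)C[CH2:3][C:8](=[O:7])[N-:5][N+:2](C)(C)C>>COC(=O)C[CH2:3][N:5]=[C:8]=[O:7].C[N:2](C)C`. The 2-fluorophenyl member has the same reacting atoms. C3-N5 forms, C3-C8 breaks and N5-N2 breaks, and the amine leaves. The varied group therefore sits directly on an atom that gains one bond and loses another.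

That leaves us with some open questions. How high is the barrier in each member? What do the bonds at C3 look like at each transition state? Where does each step end?

Let me fix the terms for the energies: unless something else is named, barriers are counted from the reactant at its lowest located minimum and given in electronic energy, in the gas phase, at ωB97M-V/def2-TZVP//B3LYP-D3(BJ)/def2-SVP. In the calculation, from the 2-fluorophenyl member to the (methoxycarbonyl)methyl member the barrier in electronic energy above the reactant at its lowest located minimum at ωB97M-V/def2-TZVP//B3LYP-D3(BJ)/def2-SVP in the gas phase goes up by 3.4 kcal/mol, from 36.9 kcal/mol to 40.3 kcal/mol.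

Before we turn to the transition states, one more convention: by bond order is meant the Wiberg bond order in the IAO basis, by charge the IAO charge, at B3LYP-D3(BJ)/def2-SVP. The group stands on C3. The next bond to ask about is the new one, C3-N5. In the optimised structures, C3-N5 at the transition state of the 2-fluorophenyl member, 2.08 Å, is longer than that bond at the transition state of the (methoxycarbonyl)methyl member, 2.02 Å.

And what of C3-C8, the bond that C3 gives up, and N5-N2, which does not touch C3? The (methoxycarbonyl)methyl member shows 2.02 Å for C3-N5 and 1.81 Å for C3-C8 and 2.20 Å for N5-N2 at the transition state of the (methoxycarbonyl)methyl member. The 2-fluorophenyl member shows 2.08 Å for C3-N5 and 1.84 Å for C3-C8 and 2.20 Å for N5-N2 at the transition state of the 2-fluorophenyl member. Setting the two side by side, the two members are about the same in the C3-C8 distance, the N5-N2 distance, the charge on C3, the charge on C8, the charge on N5 and the charge on N2, all at the transition state.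

How evenly do the bonds change within each member? N5-N2 is further along than C3-N5 at the transition state of the 2-fluorophenyl member, and N5-N2 is further along than C3-C8 at the transition state of the 2-fluorophenyl member. At the transition state of the (methoxycarbonyl)methyl member, C3-N5 is less advanced than N5-N2, and at the transition state of the (methoxycarbonyl)methyl member, N5-N2 is further along than C3-C8. Along the path, the transition state is central in both members.

Now for the end of the step. The reaction energy in electronic energy between the separate, relaxed molecules of the two sides at ωB97M-V/def2-TZVP//B3LYP-D3(BJ)/def2-SVP in the gas phase for the 2-fluorophenyl member, -12.9 kcal/mol, and that for the (methoxycarbonyl)methyl member, -12.8 kcal/mol, are about the same.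

The method used for the geometries has its own pair of barriers: the barrier in electronic energy above the reactant at its lowest located minimum at B3LYP-D3(BJ)/def2-SVP in the gas phase for the 2-fluorophenyl member, 31.2 kcal/mol, is lower than that for the (methoxycarbonyl)methyl member, 36.0 kcal/mol.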